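`Fc1c(F)c(F)c(/[CH:9]=[S+:6]/[O-:8])c(F)c1F.FC(F)(F)[C:7]#[CH:2]>>Fc1c(F)c(F)c([C@H:9]2[S:6][O:8][C:7](C(F)(F)F)=[CH:2]2)c(F)c1F`

`CC(C)/[CH:9]=[S+:6]/[O-:8].FC(F)(F)[C:7]#[CH:2]>>CC(C)[C@H:9]1[S:6][O:8][C:7](C(F)(F)F)=[CH:2]1`

Read from left to right, both reactions drawn here are of one class: each is a 1,3-dipolar cycloaddition of a sulfine (a thiocarbonyl oxide) to an alkyne.

One thing differs between the two drawings: the group on C9, which gives each member its name. In the pentafluorophenyl member, that group is a benzene ring carrying five fluorines, joined to C9 through its remaining ring carbon. In the isopropyl member, it is a carbon with two methyl groups and a hydrogen, joined straight to C9. C9 itself carries one hydrogen and is double-bonded to S6. S6 is drawn with a positive charge and bears O8, drawn with a negative charge; these three atoms make up the sulfine. The partner in both members is the same terminal alkyne: C2 carries a hydrogen, and C7 carries a trifluoromethyl group.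

Two new bonds form, C9-C2 and O8-C7, and the three sulfine atoms and the two alkyne carbons close into a ring. C9-S6 drops to a single bond, and C2-C7, a triple bond in the alkyne, is a double bond in the product. No bond is drawn as breaking. The changed group stands directly on C9, one end of the new C9-C2 bond.

Each product is a neutral five-membered ring running C9, S6, O8, C7, C2, with sulfur and oxygen bonded to each other. C9 ends up with the changed group, one hydrogen, S6 and C2 around it.

Both kinds of energy rest on the geometries computed at B3LYP-D3(BJ)/def2-SVP, and the harmonic frequencies are computed there too; a barrier means, for both members, the height above the separated molecules; a gap is called only where it is larger than 1.0 kcal/mol; the numbers compared are barriers at B3LYP-D3(BJ)/def2-SVP in the gas phase; zero-point-corrected means that the zero-point energy of the harmonic vibrations is added to the electronic energy.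

For the pentafluorophenyl member the barrier in electronic energy is 10.3 kcal/mol, for the isopropyl member it is 9.2 kcal/mol: the isopropyl member has the lower barrier, by 1.1 kcal/mol.

The pentafluorophenyl member comes to a barrier of 11.0 kcal/mol in the zero-point-corrected energy, the isopropyl member to one of 10.1 kcal/mol: the two lie 0.9 kcal/mol apart, too close to call.

The change from electronic energy to the zero-point-corrected energy moves the pentafluorophenyl member's barrier by +0.7 kcal/mol and the isopropyl member's by +0.9 kcal/mol; taken as the isopropyl member's barrier less the pentafluorophenyl member's, the gap is -1.1 kcal/mol in electronic energy and -0.9 kcal/mol in the zero-point-corrected energy, a move of 0.2 kcal/mol.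

With 562 pairs of 457 reactions of this class counted, a gap moves by 0.1 kcal/mol in the median where a barrier moves by 1.0 kcal/mol (sizes alone), and by 0.3 kcal/mol or less in eight pairs of ten; counted over the 276 pairs whose gap is called in electronic energy: the same order in the zero-point-corrected energy in 256, the other order in none, too close to call in 20; this pair is among those counted.

Turning to a further pair of the class, the gap in electronic energy carries over to the zero-point-corrected energy as it is, within 0.3 kcal/mol in eight cases of ten; against a gap's 0.1 kcal/mol, a barrier's own median move is 1.0 kcal/mol: twice as much or more; the 0.3 kcal/mol comes from the spread of the gaps' moves and says nothing of the error of the harmonic treatment.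

With 0.2 kcal/mol, the move of this pair's gap lies within the allowance of 0.3 kcal/mol; and the order that is called in electronic energy cannot be called in the zero-point-corrected energy.

How often such an estimate holds was counted on some computed cases of the class; for further cases it may hold less often.

The def2-SVP basis is too small for the bonds of oxidised sulfur. With the geometries unchanged, a better level, ωB97M-V/def2-TZVP, gives electronic barriers of 19.4 kcal/mol for the pentafluorophenyl member and 19.2 kcal/mol for the isopropyl member.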